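`Clc1ccccc1C1([S@@H+:9][SiH2-:1])CC1`

We have two bonds to deal with, S9-H9 and Si1-H9, and here is the whole step on the board: `Clc1ccccc1C1([S@@H+:9][SiH2-:1])CC1>>Clc1ccccc1C1([S:9][SiH3:1])CC1`. Reading from left to right, S9-H9 breaks and Si1-H9 forms. On the left, S9 carries a positive formal charge and Si1 a negative one; on the right, both are drawn neutral. Si1 and S9 are joined on both sides of the arrow. The three-membered carbon ring and the chlorinated benzene ring are drawn alike on both sides.

As drawn, from left to right, this step is a shift of a hydrogen from sulfur to silicon in the Lewis adduct of a silylene with a single thiol molecule, the second half of the insertion into the S-H bond, computed in the gas phase.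

H9 has to travel from S9 to Si1, and that journey passes a saddle point. How high is it? And once we write a number on the board, what does that number count: which kind of energy, and measured from which starting point? We need a convention before we can answer.

What follows is electronic energy at ωB97M-V/def2-TZVP on geometries from B3LYP-D3(BJ)/def2-SVP in the gas phase, with each barrier counted from the reactant at its lowest located minimum, wherever nothing else is named. On that footing, the step faces a barrier that comes to 22.1 kcal/mol in electronic energy above the reactant at its lowest located minimum at ωB97M-V/def2-TZVP//B3LYP-D3(BJ)/def2-SVP in the gas phase.

Now let us walk through the kinds of energy one at a time, beginning from this bare electronic number. Zero-point energy is the vibrational energy that a molecule retains even in its lowest vibrational state. With that term included, the step shows a barrier that comes to 19.8 kcal/mol in electronic energy with zero-point energy above the reactant at its lowest located minimum at ωB97M-V/def2-TZVP//B3LYP-D3(BJ)/def2-SVP in the gas phase. Seen as a shift, at B3LYP-D3(BJ)/def2-SVP in the gas phase, electronic energy with zero-point energy in place of electronic energy lowers the barrier, counted from the reactant at its lowest located minimum, by 2.3 kcal/mol.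

Enthalpy is next on the board, and here we write a barrier that comes to 19.7 kcal/mol in enthalpy above the reactant at its lowest located minimum at ωB97M-V/def2-TZVP//B3LYP-D3(BJ)/def2-SVP in the gas phase. As a shift, at B3LYP-D3(BJ)/def2-SVP in the gas phase, enthalpy in place of electronic energy lowers the barrier, counted from the reactant at its lowest located minimum, by 2.4 kcal/mol.

Free energy comes after that, and the calculation gives a barrier that comes to 20.0 kcal/mol in free energy (harmonic, 1 atm) above the reactant at its lowest located minimum at ωB97M-V/def2-TZVP//B3LYP-D3(BJ)/def2-SVP in the gas phase. Seen the same way, at B3LYP-D3(BJ)/def2-SVP in the gas phase, free energy (harmonic, 1 atm) in place of electronic energy lowers the barrier, counted from the reactant at its lowest located minimum, by 2.1 kcal/mol. Let us now treat the low modes after Grimme, which gives us a barrier that comes to 20.0 kcal/mol in free energy (low modes after Grimme, 1 atm) above the reactant at its lowest located minimum at ωB97M-V/def2-TZVP//B3LYP-D3(BJ)/def2-SVP in the gas phase.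

Then comes the standard state. The harmonic treatment now carries a barrier that comes to 20.0 kcal/mol in free energy (harmonic, 1 M) above the reactant at its lowest located minimum at ωB97M-V/def2-TZVP//B3LYP-D3(BJ)/def2-SVP in the gas phase. The treatment after Grimme carries a barrier that comes to 20.0 kcal/mol in free energy (low modes after Grimme, 1 M) above the reactant at its lowest located minimum at ωB97M-V/def2-TZVP//B3LYP-D3(BJ)/def2-SVP in the gas phase.

What about the starting point of the count? The path has a reactant end of its own, and a barrier can be counted from the minimum there. Back in bare electronic energy, that count comes out as a barrier that comes to 20.6 kcal/mol in electronic energy above the minimum at the reactant end of the path at ωB97M-V/def2-TZVP//B3LYP-D3(BJ)/def2-SVP in the gas phase.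

Where does the step lead? The path ends with a reaction energy that comes to -44.7 kcal/mol in electronic energy between the minima at the two ends of the path at ωB97M-V/def2-TZVP//B3LYP-D3(BJ)/def2-SVP in the gas phase. The geometry method gives a reaction energy that comes to -44.2 kcal/mol in electronic energy between the minima at the two ends of the path at B3LYP-D3(BJ)/def2-SVP in the gas phase.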